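What do the drawn structures alone settle, and what do they leave open? The reactant is `C/[C:2](=[N:8]\O)[C@H:4](O)[CH:6]=O`. C2 carries a methyl group and is doubly bonded to N8, which bears a hydroxyl group. Next to C2 stands C4, a carbon with a hydroxyl group and a hydrogen of its own. C4 in turn holds the aldehyde carbon C6, which is doubly bonded to its oxygen. The product is `C/[C:2]([N:8](O)[CH:6]=O)=[CH:4]/O`. There the formyl group sits on nitrogen, and C4 is the hydroxyl-bearing end of a carbon-carbon double bond.

Reading one drawing against the other gives the list of changes. C6-N8 forms. C4-C6 breaks. C4-C2 rises to a double bond. C2-N8 drops to a single bond. The formyl carbon thus moves from C4 to N8, and the four reacting atoms C2, C4, C6 and N8 form a ring of four atoms at the transition state.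

The drawings stop there, and a sceptic has to ask for what they leave out. How far apart are C6 and N8 at a given point of the path, and what is left of C4-C6 at that point? Where along the path does the transition state lie? Do the bonds change in one stage or in several? How high is the barrier, and what does a second level of theory make of it?

Two conventions must be fixed, or the answers cannot be read. On the energies, unless something else is named, an energy here is an electronic energy at B3LYP-D3(BJ)/def2-SVP in the gas phase, and a barrier is counted from the minimum at the reactant end of the path. On the bonds, the bond orders are of Wiberg's kind, in the IAO basis.

Now the path can be walked from the reactant end. The thing to look at in the opening quarter of the stretch is the pair of bonds around the formyl carbon, the contact to nitrogen and the link to C4. In the calculation, at 25% of the stretch of the path in which the bonds change the electronic energy at B3LYP-D3(BJ)/def2-SVP in the gas phase is 27.2 kcal/mol above the minimum at the reactant end of the path, with C6-N8 at 1.87 Å (bond order 0.35), C4-C6 at 1.59 Å (0.88).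

What has to be known next is whether the changes come in separate episodes. On that point, along the path the bonds change in one stage. For each of the two bonds at C6 there is also a midpoint to ask about. According to the computed bond orders, C6-N8 is half changed at 42% of the stretch of the path in which the bonds change, and C4-C6 is half changed at 58% of that stretch.

Where, then, is the top? The computed profile answers that the transition state lies at 59% of that stretch. How does that place look when it is judged by the bonds themselves? Here judged by how far the bond changes have come, the transition state is late, and at the transition state, C4-C6 is less advanced than C6-N8.

Beyond the top the same two bonds deserve a second look, now on the product side of the stretch, along with the energy that remains. The optimised path shows that at 75% of the stretch of the path in which the bonds change the electronic energy at B3LYP-D3(BJ)/def2-SVP in the gas phase is 35.9 kcal/mol above the minimum at the reactant end of the path, with C6-N8 at 1.41 Å (bond order 1.06), C4-C6 at 2.38 Å (0.14).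

What is still open is the height of the top itself. The path's own profile has a barrier in electronic energy above the minimum at the reactant end of the path at B3LYP-D3(BJ)/def2-SVP in the gas phase that comes to 46.8 kcal/mol. A single-point energy on the same geometries yields a barrier in electronic energy above the minimum at the reactant end of the path at ωB97M-V/def2-TZVP//B3LYP-D3(BJ)/def2-SVP in the gas phase that comes to 50.5 kcal/mol.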